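`Fc1ccc([C@H:7]2[CH:1]=[CH:4][S:5]2)cc1>>Fc1ccc(/[CH:7]=[CH:1]/[CH:4]=[S:5])cc1`

`C1CCC([C@@H:7]2[CH:1]=[CH:4][S:5]2)C1>>C1CCC(/[CH:7]=[CH:1]/[CH:4]=[S:5])C1`

Each of the two reactions drawn here, read from left to right, is a four-electron ring opening of a 2H-thiete.

The one change between the two structures is the group on C7: the 4-fluorophenyl member carries a 4-fluorophenyl group, bound through the ring carbon para to fluorine, and the cyclopentyl member carries a cyclopentyl group, bound through a saturated ring carbon. The rest of the two drawings is identical. Each reactant is a four-membered ring of three carbons and one sulfur, with one carbon-carbon double bond in the ring. C7 is the saturated ring carbon, a stereocentre bearing one hydrogen and bonded to both S5 and C1; C1 is double-bonded to C4, and C4 is bonded to S5. In both reactions the ring opens at S5-C7, the one bond that breaks, and no bond forms as drawn. C1-C7 rises to a double bond, S5-C4 rises to a double bond, and C4-C1 drops to a single bond. The varied group sits directly on a reacting atom, C7, one end of the breaking bond. Each product is an open-chain thioaldehyde, its chain running from S5 through C4 and C1 to C7, with the double bond at C7 drawn trans and the stereocentre of the reactant gone.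

The two barriers have the same kind of zero: the reactant at its lowest located minimum; the numbers compared are electronic energies in the gas phase; which barrier is the lower is said only for gaps over 1.0 kcal/mol; each structure is the one optimised at B3LYP-D3(BJ)/def2-SVP, whatever the level of its energy.

The 4-fluorophenyl member comes to a barrier of 21.0 kcal/mol at M06-2X/def2-TZVP, the cyclopentyl member to one of 27.6 kcal/mol: the two lie 6.6 kcal/mol apart, and the 4-fluorophenyl member has the lower barrier.

At ωB97M-V/def2-TZVP, the 4-fluorophenyl member has a barrier of 21.6 kcal/mol and the cyclopentyl member one of 27.4 kcal/mol, a gap of 5.8 kcal/mol with the 4-fluorophenyl member as the lower.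

With the change of level the 4-fluorophenyl member's barrier moves by +0.6 kcal/mol and the cyclopentyl member's by -0.2 kcal/mol; the cyclopentyl member's barrier less the 4-fluorophenyl member's makes a gap of +6.6 kcal/mol before the change and of +5.8 kcal/mol after, a move of 0.8 kcal/mol.

Among 114 counted pairs that 91 reactions of the class form, the median size of a barrier's move is 0.2 kcal/mol, that of a gap's move 0.1 kcal/mol; 0.7 kcal/mol or less is the move of eight gaps in ten; counted over the 71 pairs whose gap is called at M06-2X/def2-TZVP: the same order at ωB97M-V/def2-TZVP in 71, the other order in none, too close to call in none; the count takes in this pair too.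

When a further pair of the class is taken up, the gap at M06-2X/def2-TZVP carries over to ωB97M-V/def2-TZVP as it is, within 0.7 kcal/mol in eight cases of ten; a barrier by itself moves by 0.2 kcal/mol in the median, at least twice as far as a gap (0.1 kcal/mol); what is counted is what the change of level does to a pair's gap, not the error of either level.

With 0.8 kcal/mol, the move of this pair's gap lies beyond the allowance of 0.7 kcal/mol; the pair's order holds: the 4-fluorophenyl member has the lower barrier at M06-2X/def2-TZVP and at ωB97M-V/def2-TZVP.

How often such an estimate holds was counted on some computed cases of the class; for further cases it may hold less often.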